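The bonds to make and break stand in `CC(C)(c1c(F)c(F)c(F)c(F)c1F)[CH:3]=[O+:6][BH3-:8]>>CC(C)(c1c(F)c(F)c(F)c(F)c1F)[CH2:3][O:6][BH2:8]`: H8-C3 forms and B8-H8 breaks. As drawn, from left to right, this step is a hydride shift from boron to carbon in the Lewis adduct of a borane and a carbonyl compound.

Reading the left side: the reactant is one molecule, neutral overall, with a formal plus charge on O6 and a formal minus charge on B8. B8 carries three hydrogens, H8 among them, and its fourth bond goes to O6. O6 has two neighbours, B8 and C3, and C3 and O6 make up the carbonyl group of an aldehyde, bound through its oxygen to the borane. H8 starts on B8, and its new partner C3 lies on the other side of O6.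

C3 bears one hydrogen of its own, which carries no label and stays where it is. Its remaining bond runs to a carbon that has no hydrogen. That carbon holds two methyl groups and a six-membered carbon ring, and the ring has a fluorine on each of its five free positions. The methyl groups, the ring and the fluorines are all outside the list of changing bonds.

Beyond the two bonds named at the start, C3-O6 drops to a single bond. O6 and B8 are joined by a single line in both drawings.

In the product, C3 bears two hydrogens, the former H8 and its original one, along with O6 and the carbon next to it. O6 and B8 are drawn neutral, and B8 has three neighbours: two hydrogens and O6.

Geometries from B3LYP-D3(BJ)/def2-SVP; on them electronic energies in the gas phase, barriers from the reactant at its lowest located minimum. This step's barrier reads 13.9 kcal/mol at M06-2X/def2-TZVP and 14.2 kcal/mol at ωB97M-V/def2-TZVP, a move by +0.3 kcal/mol. Among the 120 steps of its class computed alike the median move is 0.0 kcal/mol; between -0.3 kcal/mol and +0.4 kcal/mol lie eight of ten: this step lies inside that span. A small median move, 0.0 kcal/mol: what counts on a next step of this class computed alike is the allowance, 0.4 kcal/mol around the barrier at M06-2X/def2-TZVP with the median added: it held in eight of ten or more of these steps. For this step the sum is 13.9 kcal/mol and the barrier at ωB97M-V/def2-TZVP 14.2 kcal/mol: 0.3 kcal/mol apart, within the allowance; taken as it is, the barrier at M06-2X/def2-TZVP misses that at ωB97M-V/def2-TZVP by 0.3 kcal/mol; this step is one of the 120 steps counted.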